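We have the step on the board: `COC(=O)c1cc(C)[n:4][c:7]([N:5]=[N+:1]=[N-:8])c1>>COC(=O)c1cc(C)[n:4]2[c:7](c1)[n:5][n:1][n:8]2`. The ring nitrogen N4 has two neighbours: C7, which carries the azide chain of N5, N1 and N8, and a ring carbon that bears a methyl group. The ester group stands on the ring carbon across from N4. We draw one new bond, N4-N8. The product carries a new five-membered ring fused to the six-membered one.

As drawn, from left to right, this step is an azide-tetrazole ring closure.

The forecaster reasoned that the azide must give up much of its linear delocalization before the new bond pays back. It reasoned that the methyl group would make N4 a better nucleophile and would also stand in the path of N8. The ester group was thought to pull electron density away from N4. The forecaster concluded that these effects should partly cancel, and that the methyl group would still push the barrier above the unsubstituted case. The closed form should gain the stabilization of a new fused ring, while it should lose the delocalization of the azide. The forecaster expected the closed form to end below the open azide, with the two close in energy.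

Now we fix our convention: unless the sentence names something else, read every energy as electronic energy at ωB97M-V/def2-TZVP on geometries from B3LYP-D3(BJ)/def2-SVP in the gas phase and every barrier as measured from the minimum at the reactant end of the path. How high is the climb? We read it as a barrier of 19.7 kcal/mol above the minimum at the reactant end of the path, in electronic energy at ωB97M-V/def2-TZVP//B3LYP-D3(BJ)/def2-SVP in the gas phase. The blind forecast of 21.0 kcal/mol for the barrier in electronic energy above the minimum at the reactant end of the path at ωB97M-V/def2-TZVP//B3LYP-D3(BJ)/def2-SVP in the gas phase turned out 1.3 kcal/mol too high, which counts as a hit.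

Next we change the level: the barrier in electronic energy above the minimum at the reactant end of the path in the gas phase, always with the saddle point and the minima on both sides as optimised at B3LYP-D3(BJ)/def2-SVP, comes to 19.8 kcal/mol at B3LYP-D3(BJ)/def2-SVP, 18.0 kcal/mol at B3LYP/6-31G(d), 19.5 kcal/mol at PBE0-D3(BJ)/def2-TZVP, 20.4 kcal/mol at ωB97X-D/6-311+G(d,p) and 19.7 kcal/mol at ωB97M-V/def2-TZVP. We compare each of these with the level of the geometries, one pair at a time. For the first pair, from B3LYP-D3(BJ)/def2-SVP to B3LYP/6-31G(d)//B3LYP-D3(BJ)/def2-SVP the barrier, counted from the minimum at the reactant end of the path, falls by 1.8 kcal/mol; both barriers are in electronic energy in the gas phase. The second pair is this: from B3LYP-D3(BJ)/def2-SVP to PBE0-D3(BJ)/def2-TZVP//B3LYP-D3(BJ)/def2-SVP the barrier, counted from the minimum at the reactant end of the path, moves by 0.3 kcal/mol: the two values count as about the same; both barriers are in electronic energy in the gas phase. On the third, from B3LYP-D3(BJ)/def2-SVP to ωB97X-D/6-311+G(d,p)//B3LYP-D3(BJ)/def2-SVP the barrier, counted from the minimum at the reactant end of the path, moves by 0.6 kcal/mol: the two values count as about the same; both barriers are in electronic energy in the gas phase.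

Where does the step lead? We start with a reaction energy that comes to -1.4 kcal/mol between the minima at the two ends of the path, in electronic energy at B3LYP-D3(BJ)/def2-SVP in the gas phase. Our main value is a reaction energy that comes to -6.5 kcal/mol between the minima at the two ends of the path, in electronic energy at ωB97M-V/def2-TZVP//B3LYP-D3(BJ)/def2-SVP in the gas phase. As for the end of the path, the blind forecast of -3.0 kcal/mol for the reaction energy in electronic energy between the minima at the two ends of the path at ωB97M-V/def2-TZVP//B3LYP-D3(BJ)/def2-SVP in the gas phase turned out 3.5 kcal/mol too high.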